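What happens along this step, `c1cc[c:4]([O:5]/[CH:9]=[N:7]/C2CCCC2)cc1>>c1cc[c:4]([N:7](C2CCCC2)[CH:9]=[O:5])cc1`, and what does it cost?

Let us start with the drawing and take it slowly. On the left, the phenyl ring is joined through its carbon C4 to O5, and the ring carries no other substituent. O5 sits on C9, which bears one hydrogen and a double bond to N7. N7 carries the cyclopentyl group. On the right, the phenyl ring sits on N7, which still carries the cyclopentyl group, and C9 has a double bond to O5. So C4-N7 forms and C4-O5 breaks, while O5-C9 rises to a double bond and C9-N7 drops to a single bond.

The step drawn here, read from left to right, is a Chapman rearrangement.

Before any calculation, what could one say from these structures? The forecaster pictured N7 attacking C4 with O5 leaving within a ring built from C4, O5, C9 and N7. The forecaster reasoned that a phenyl ring without withdrawing substituents would support no discrete anionic intermediate, so the path should pass through a single transition state. The forecaster reasoned that the product should lie below the reactant, and it concluded that the transition state should be central. The forecaster argued that the attacking nitrogen should engage the ring first, so C4-N7 should change before C4-O5. The forecaster reasoned that the unactivated ring and the tight geometry should both raise the barrier.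

Now to the calculation. For all that comes next, energies are given in electronic energy at B3LYP-D3(BJ)/def2-SVP in the gas phase, unless something else is named, and a barrier is counted from the minimum at the reactant end of the path. Bond orders are Wiberg bond orders in the IAO basis.

Look at C4-N7 and C4-O5 on the climb: at 24% of the stretch of the path in which the bonds change the electronic energy at B3LYP-D3(BJ)/def2-SVP in the gas phase is 30.6 kcal/mol above the minimum at the reactant end of the path, with C4-N7 at 2.10 Å (bond order 0.16), C4-O5 at 1.54 Å (0.83).

Where does the transition state lie? The transition state lies at 51% of the stretch of the path in which the bonds change. The blind forecast that the transition state would be central holds: judged by how far the bond changes have come at the transition state, 49% on average (under 40% early, over 60% late), the transition state is central; the per cent of the stretch says where it lies on the way, which is another measure.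

How high does the path reach there? The calculation gives a barrier in electronic energy above the minimum at the reactant end of the path at ωB97M-V/def2-TZVP//B3LYP-D3(BJ)/def2-SVP in the gas phase that comes to 43.5 kcal/mol. The path's own figure is a barrier in electronic energy above the minimum at the reactant end of the path at B3LYP-D3(BJ)/def2-SVP in the gas phase that comes to 43.7 kcal/mol. The blind forecast of 37.0 kcal/mol for the barrier in electronic energy above the minimum at the reactant end of the path at B3LYP-D3(BJ)/def2-SVP in the gas phase was 6.7 kcal/mol too low.

Now return to the two bonds on C4. C4-N7 reaches half of its change at 51% of the stretch of the path in which the bonds change, and C4-O5 reaches half of its change at 52% of that stretch. The blind forecast that C4-N7 would change before C4-O5 along the path stays open: the calculation does not settle it.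

As to the shape of the whole path, the forecast that the path would run in one stage holds: the path has a single stage.

Then look at C4-N7 and C4-O5 once more: at 97% of the stretch of the path in which the bonds change the electronic energy at B3LYP-D3(BJ)/def2-SVP in the gas phase is 10.2 kcal/mol above the minimum at the reactant end of the path, with C4-N7 at 1.54 Å (bond order 0.92), C4-O5 at 2.21 Å (0.06).

The point at 97% of that stretch is not the path's end: its energy stands 26.7 kcal/mol above the minimum at the product end of the path. The step has a reaction energy of -16.5 kcal/mol in electronic energy between the minima at the two ends of the path at B3LYP-D3(BJ)/def2-SVP in the gas phase.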